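The question is which atoms of the two molecules in `COc1ccc([N:5]=[N+:7]=[N-:6])cc1.FC(F)(F)[C:2]#[N:1]>>COc1ccc(-[n:5]2[n:7][n:6][n:1][c:2]2C(F)(F)F)cc1` become bonded and what sits at each of them as drawn. In the azide `COc1ccc([N:5]=[N+:7]=[N-:6])cc1`, N5 is bonded directly to a benzene ring, and a methoxy group stands para to that nitrogen on the same ring. In `FC(F)(F)[C:2]#[N:1]`, C2 carries a trifluoromethyl group and is triply bonded to N1, which has no further substituent. As drawn, from left to right, this step is a 1,3-dipolar cycloaddition of an organic azide to a cyano group. Within the azide chain, N7 stands between N5 and N6 and bears a formal positive charge, while N6 is the terminal nitrogen and bears a formal negative charge. The new bonds are N5-C2 and N6-N1: each end of the azide chain takes one atom of the cyano group. The product `COc1ccc(-[n:5]2[n:7][n:6][n:1][c:2]2C(F)(F)F)cc1` holds a five-membered ring of four nitrogen atoms and one carbon atom, and its drawing carries no formal charge. Read round this ring, the atoms run N5, N7, N6, N1, C2 and back to N5. The two substituents stand on neighbouring ring atoms, N5 with the benzene ring and C2 with the trifluoromethyl group, and N6 and N1 bear none. Every pair of atoms bonded on the left is still bonded on the right, C2-N1 among them, which is triple in the cyano group and, with the ring written in alternating bonds, double in the product. The two levels differ in how the energy is computed, not in the structures: the geometries are those of B3LYP-D3(BJ)/def2-SVP; each reaction energy is taken between the separate, relaxed molecules of the two sides; electronic energies in the gas phase are used throughout. This step's reaction energy is -34.1 kcal/mol at M06-2X/def2-TZVP and -37.4 kcal/mol at ωB97M-V/def2-TZVP; the shift is -3.3 kcal/mol. Over 31 counted steps of this class, the same change of level shifts the reaction energy by -3.2 kcal/mol in the median, by -4.2 kcal/mol to -2.4 kcal/mol in eight of ten; among those counted, this step lies inside that span. Given a further step of the class, the estimate of the reaction energy at ωB97M-V/def2-TZVP is the value at M06-2X/def2-TZVP less 3.2 kcal/mol, give or take 1.0 kcal/mol (how far that span reaches from its median); that margin is on the change of level alone. On this step: -34.1 kcal/mol less 3.2 kcal/mol gives -37.3 kcal/mol; at ωB97M-V/def2-TZVP the calculation gives -37.4 kcal/mol; the difference, 0.1 kcal/mol, is inside the margin; the rule aside, 3.3 kcal/mol separates the value at M06-2X/def2-TZVP from the value at ωB97M-V/def2-TZVP.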